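Exam question: which bonds change, and between which atoms, in the step `CCOC(=O)[C@H]1[C@H](C)[C@H:3]2[CH:4]=[CH:6][C@@H:8]1[N:1]=[N:9]2>>CCOC(=O)[C@H]1[C@H](C)[CH:3]=[CH:4][CH:6]=[CH:8]1.[N:9]#[N:1]`, and what barrier does the calculation find for it?

As drawn, from left to right, this step is a retro-Diels-Alder loss of dinitrogen from the bridged adduct of an azine and an alkene or allene.

The bonds to be broken are C3-N9 and N1-C8, and no bond forms between atoms that are apart in the reactant. The reactant is bicyclic: a six-membered carbocycle, made up of C3, C4, C6, C8 and two unlabelled ring carbons, is spanned between C3 and C8 by a bridge of two nitrogen atoms, N1 and N9, joined by a double bond. C3 and C8 are the bridgeheads, and each carries one hydrogen and one bridge nitrogen. C3 is also bonded to the ring carbon bearing the methyl group, and C8 to the ring carbon bearing the ethyl ester group. C4 and C6 are joined by a double bond and each carries one hydrogen. The products are dinitrogen, in which N9-N1 rises to a triple bond, and a cyclohexadiene, in which C3-C4 and C8-C6 rise to double bonds and C6-C4 drops to a single bond.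

The class here is one where one molecule passes through the saddle point; the barriers stand above the reactant at its lowest located minimum, and B3LYP-D3(BJ)/def2-SVP, gas phase, supplied energies, geometries and harmonic frequencies. Zero-point energy is what a molecule's vibrations keep at absolute zero; a barrier takes in its change from starting point to saddle point. For this step the calculation gives 6.8 kcal/mol in electronic energy and 5.1 kcal/mol with zero-point energy: its correction is -1.7 kcal/mol. A median correction of -1.9 kcal/mol comes from 562 counted steps of the class; the range -2.0 kcal/mol to -1.7 kcal/mol covers four of five; the step told here lies at the upper end of that range. An estimate for a further step of the class: its electronic barrier with 1.9 kcal/mol taken off, give or take 0.2 kcal/mol; at least four counted steps in five bear that out. Here: 6.8 kcal/mol less 1.9 kcal/mol leaves 4.9 kcal/mol, against 5.1 kcal/mol computed: 0.2 kcal/mol apart, inside the margin.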